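`O=[C:7]=[CH:5]Br.Clc1ccccc1[CH:1]=[O:6]>>O=[C:7]1[C@H:5](Br)[C@H:1](c2ccccc2Cl)[O:6]1`

`O=[C:7]=[CH:5]Br.FC(F)[CH:1]=[O:6]>>O=[C:7]1[C@H:5](Br)[C@H:1](C(F)F)[O:6]1`

As drawn, from left to right, either reaction is a [2+2] cycloaddition of a ketene with a carbonyl compound to a beta-lactone.

The 2-chlorophenyl member and the difluoromethyl member share the same ketene, bromoketene: C5 carries one hydrogen and the bromine atom and is doubly bonded to C7, which is doubly bonded to its oxygen. The second partner in each case is an aldehyde, whose carbon C1 carries one hydrogen and is doubly bonded to O6. In both members, C5-C1 forms between the bromine-bearing ketene carbon and the aldehyde carbon, and C7-O6 forms between the central ketene carbon and the aldehyde oxygen. C5-C7 drops to a single bond and C1-O6 drops to a single bond; no bond is drawn as breaking. The one group that is changed stands directly on C1, an atom that acquires a bond to C5. In the 2-chlorophenyl member it is a benzene ring attached through one ring carbon, with chlorine on the neighbouring ring carbon. In the difluoromethyl member it is a single carbon bearing one hydrogen and two fluorine atoms. Each product holds a four-membered ring. Its ring atoms are O6, C7, C5 and C1, with C7 keeping its exocyclic oxygen, C5 its bromine and C1 the changed group.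

The geometries come from the gas phase for both media; the kind of energy and the level stay the same throughout: electronic energy, at B3LYP-D3(BJ)/def2-SVP; both members' barriers are counted from the separated molecules; a gap is called only where it is larger than 1.0 kcal/mol. The 2-chlorophenyl member comes to a barrier of 12.9 kcal/mol in the gas phase, the difluoromethyl member to one of 14.5 kcal/mol: the two lie 1.6 kcal/mol apart, and the 2-chlorophenyl member has the lower barrier. In a conductor-like polarizable continuum model of acetonitrile, the 2-chlorophenyl member has a barrier of 13.1 kcal/mol and the difluoromethyl member one of 15.1 kcal/mol: the 2-chlorophenyl member has the lower barrier, by 2.0 kcal/mol. The change from the gas phase to the conductor-like model of acetonitrile moves the 2-chlorophenyl member's barrier by +0.2 kcal/mol and the difluoromethyl member's by +0.6 kcal/mol; with its sign, as the difluoromethyl member's barrier less the 2-chlorophenyl member's, the gap reads +1.6 kcal/mol and then +2.0 kcal/mol: a move of 0.4 kcal/mol. With 455 pairs of 355 reactions of this class counted, a single barrier moves by a median of 0.9 kcal/mol, the gap of a pair by a median of 0.7 kcal/mol, signs left aside; eight of ten gaps stay within 1.5 kcal/mol; counted over the 332 pairs whose gap is called in the gas phase: the same order in the conductor-like model of acetonitrile in 306, the other order in 5, too close to call in 21; the count takes in this pair too. If a further pair of this class is in question, the gap in the gas phase stands for the gap in the conductor-like model of acetonitrile, give or take 1.5 kcal/mol in eight cases of ten; a barrier by itself moves by 0.9 kcal/mol in the median, more than a gap (0.7 kcal/mol) but less than twice as far; how true the continuum model is lies outside these numbers. The gap of this pair moves by 0.4 kcal/mol, which lies within the 1.5 kcal/mol that covers eight cases of ten; the order of the two holds, with the 2-chlorophenyl member the lower in the gas phase as in the conductor-like model of acetonitrile.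

How often such an estimate holds was counted on some computed cases of the class; for further cases it may hold less often.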